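`O=c1o[cH:8][cH:1][cH:9][cH:6]1.FC(F)(F)[CH:5]=[CH2:4]`

The ring oxygen sits on C8 and the carbonyl carbon sits on C6, the two ring carbons that take up new bonds in `O=c1o[cH:8][cH:1][cH:9][cH:6]1.FC(F)(F)[CH:5]=[CH2:4]>>O=C1O[C@@H:8]2[CH:1]=[CH:9][C@H:6]1[C@@H:5](C(F)(F)F)[CH2:4]2`. The trifluoromethyl group sits on C5 of the alkene, and C4 is its methylene end. The step drawn here, read from left to right, is a Diels-Alder reaction of a 2-pyrone with an alkene. C6-C5 and C8-C4 form, C5-C4 drops to a single bond, C9-C1 rises to a double bond, and C6-C9 and C1-C8 drop to single bonds. In the product the ring oxygen and the carbonyl carbon still connect C8 and C6, and C5 and C4 close a second link between those two atoms.

The forecaster reasoned that C8 should pair best with C4, since C8 should carry the larger orbital coefficient and C4 should be the better acceptor, but it mistook C8 for the diene end with the larger HOMO coefficient, which in this pyrone is C6, next to the carbonyl. It expected C8-C4 to change before C6-C5. The forecaster expected both bonds to form in one stage through a single transition state. The forecaster reasoned that the ring would make a poor diene because cycloaddition would cost it stabilization. It judged the alkene to be only moderately activated. Both points were expected to raise the barrier. The forecaster expected the transition state to be central, since the new bonds would have to develop before the ring closure could pay off.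

For the energies that come next, unless something else is named, barriers are counted from the complex of the two partners and given in electronic energy, in the gas phase, at B3LYP-D3(BJ)/def2-SVP. Bond orders are Wiberg bond orders in the IAO basis. The atoms to watch are C6, C5, C8 and C4: at 24% of the stretch of the path in which the bonds change, the electronic energy at B3LYP-D3(BJ)/def2-SVP in the gas phase is 15.4 kcal/mol above the complex of the two partners, with C6-C5 at 2.51 Å (bond order 0.12), C8-C4 at 2.39 Å (0.15). Where does the transition state lie? The transition state lies at 47% of the stretch of the path in which the bonds change. On the position of that saddle point, the blind forecast that the transition state would be central does not hold: the two forming bonds have made 39% of their change in bond order at the transition state, on average: by that measure (under 40% early, over 60% late) it is early; where it lies on the way, in per cent of the stretch, is another measure. How high is the climb? The calculation assigns the transition state a barrier that comes to 24.0 kcal/mol in electronic energy above the complex of the two partners at ωB97M-V/def2-TZVP//B3LYP-D3(BJ)/def2-SVP in the gas phase. The path itself carries a barrier that comes to 20.8 kcal/mol in electronic energy above the complex of the two partners at B3LYP-D3(BJ)/def2-SVP in the gas phase. The blind forecast of 26.0 kcal/mol for the barrier in electronic energy above the complex of the two partners at B3LYP-D3(BJ)/def2-SVP in the gas phase proved 5.2 kcal/mol too high.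

Do the two new bonds change together or one after the other? C6-C5 reaches half of its change at 57% of the stretch of the path in which the bonds change, and C8-C4 reaches half of its change at 52% of that stretch. The blind forecast that C8-C4 would change before C6-C5 along the path has the numbers leaning its way: they put C8-C4 ahead, though not by enough on every measure for a firm call. The forecast that the path would run in one stage holds: along the path the bonds change in one stage. Back at C6-C5 and C8-C4, at 77% of the stretch of the path in which the bonds change, the electronic energy at B3LYP-D3(BJ)/def2-SVP in the gas phase is 5.6 kcal/mol above the complex of the two partners, with C6-C5 at 2.02 Å (bond order 0.70), C8-C4 at 1.77 Å (0.83). From the point at 77% of that stretch the energy has 28.3 kcal/mol yet to fall to the minimum at the product end of the path. The calculation gives a -22.7 kcal/mol reaction energy in electronic energy between the minima at the two ends of the path at B3LYP-D3(BJ)/def2-SVP in the gas phase.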